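A: Take `CO[C:2]([CH-:8][N+:9]#[C:6]C)=[C:5](C)[CH3:4]>>CO/[C:2](=[CH:8]/[N:9]=[CH:6]/C)[C:5](C)=[CH2:4]`. H4-C4 has to break and H4-C6 has to form.

B: Where do those atoms sit?

A: C4 is a methyl carbon on C5, which also bears a second methyl group. C2 carries the methoxy group and joins C5 to C8. C8 holds the formal negative charge, N9 holds the formal positive charge, and C6, with its own methyl group, is triply bonded to N9.

B: What else has to change in the drawing?

A: C4-C5 rises to a double bond, C5-C2 drops to a single bond, C2-C8 rises to a double bond and C6-N9 drops to a double bond. The formal charges on C8 and N9 are gone in the product.

The step drawn here, read from left to right, is a [1,6] shift of hydrogen from a methyl group, cis to the dipole on the far carbon of the vinyl group, to the nitrile carbon of a C-vinyl nitrile ylide, giving a 2-azatriene.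

B: How high is the saddle point above the reactant, and does that figure depend on the kind of energy we quote?

A: Unless something else is named, an energy here is an electronic energy at ωB97M-V/def2-TZVP on geometries from B3LYP-D3(BJ)/def2-SVP in the gas phase and a barrier is counted from the reactant at its lowest located minimum. The calculation gives a 17.0 kcal/mol barrier in electronic energy above the reactant at its lowest located minimum at ωB97M-V/def2-TZVP//B3LYP-D3(BJ)/def2-SVP in the gas phase.

B: What happens once zero-point energy comes in?

A: Then the step shows a 15.0 kcal/mol barrier in electronic energy with zero-point energy above the reactant at its lowest located minimum at ωB97M-V/def2-TZVP//B3LYP-D3(BJ)/def2-SVP in the gas phase.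

B: And enthalpy?

A: Here the step has a 14.1 kcal/mol barrier in enthalpy above the reactant at its lowest located minimum at ωB97M-V/def2-TZVP//B3LYP-D3(BJ)/def2-SVP in the gas phase.

B: Free energy, with the harmonic treatment?

A: That treatment yields a 16.4 kcal/mol barrier in free energy (harmonic, 1 atm) above the reactant at its lowest located minimum at ωB97M-V/def2-TZVP//B3LYP-D3(BJ)/def2-SVP in the gas phase.

B: And with the low modes handled after Grimme?

A: Handled that way, the step has a 16.1 kcal/mol barrier in free energy (low modes after Grimme, 1 atm) above the reactant at its lowest located minimum at ωB97M-V/def2-TZVP//B3LYP-D3(BJ)/def2-SVP in the gas phase.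

B: What about the standard state?

A: The standard state of a free energy for a dissolved species is the fixed reference concentration to which that free energy refers. Taken at that reference, the harmonic treatment yields a 16.4 kcal/mol barrier in free energy (harmonic, 1 M) above the reactant at its lowest located minimum at ωB97M-V/def2-TZVP//B3LYP-D3(BJ)/def2-SVP in the gas phase. The Grimme treatment then yields a 16.1 kcal/mol barrier in free energy (low modes after Grimme, 1 M) above the reactant at its lowest located minimum at ωB97M-V/def2-TZVP//B3LYP-D3(BJ)/def2-SVP in the gas phase.

B: Keep the geometries and change the level: what then?

A: With the saddle point and the minima on both sides kept as optimised at B3LYP-D3(BJ)/def2-SVP, the barrier in electronic energy above the reactant at its lowest located minimum in the gas phase comes to 13.3 kcal/mol at B3LYP-D3(BJ)/def2-SVP, 13.0 kcal/mol at PBE0-D3(BJ)/def2-TZVP, 15.6 kcal/mol at ωB97X-D/6-311+G(d,p) and 17.0 kcal/mol at ωB97M-V/def2-TZVP. Against the level of the geometries, from B3LYP-D3(BJ)/def2-SVP to PBE0-D3(BJ)/def2-TZVP//B3LYP-D3(BJ)/def2-SVP the barrier, counted from the reactant at its lowest located minimum, moves by 0.3 kcal/mol: the two values count as about the same; both barriers are in electronic energy in the gas phase. On the same comparison, from B3LYP-D3(BJ)/def2-SVP to ωB97X-D/6-311+G(d,p)//B3LYP-D3(BJ)/def2-SVP the barrier, counted from the reactant at its lowest located minimum, rises by 2.3 kcal/mol; both barriers are in electronic energy in the gas phase.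

B: Last, what does a continuum solvent do?

A: The conductor-like model comes in two media. For the one, going from the gas phase to a conductor-like polarizable continuum model of toluene at B3LYP-D3(BJ)/def2-SVP, in electronic energy, moves the barrier, counted from the reactant at its lowest located minimum, by 0.4 kcal/mol: the two values count as about the same. For the other, going from the gas phase to a conductor-like polarizable continuum model of acetonitrile at B3LYP-D3(BJ)/def2-SVP, in electronic energy, moves the barrier, counted from the reactant at its lowest located minimum, by 0.6 kcal/mol: the two values count as about the same.

B: And the other continuum model?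

A: Here the calculation has two answers as well. In the one medium, going from the gas phase to the SMD (solvation model based on density) continuum model of toluene at B3LYP-D3(BJ)/def2-SVP, in electronic energy, moves the barrier, counted from the reactant at its lowest located minimum, by 0.8 kcal/mol: the two values count as about the same. In the other, going from the gas phase to the SMD (solvation model based on density) continuum model of acetonitrile at B3LYP-D3(BJ)/def2-SVP, in electronic energy, raises the barrier, counted from the reactant at its lowest located minimum, by 1.1 kcal/mol.

B: Where does the step lead?

A: The path shows a reaction energy that comes to -18.7 kcal/mol in electronic energy between the minima at the two ends of the path at B3LYP-D3(BJ)/def2-SVP in the gas phase. The step shows a reaction energy that comes to -24.1 kcal/mol in electronic energy between the minima at the two ends of the path at ωB97M-V/def2-TZVP//B3LYP-D3(BJ)/def2-SVP in the gas phase.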